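How much bond does the methylene carbon of the allyl bromide hold to the incoming oxygen, and how much to the bromine, at the transition state? The step as drawn is `c1(CNCC2CCNCC2)[c:2]([O-:6])c(ccc1C)[C@H](CCC=C(C)C)C.[Br:7][CH2:4]C=C>>c1c([C@H](CCC=C(C)C)C)[c:2]([O:6][CH2:4]C=C)c(c(c1)C)CNCC1CCNCC1.[Br-:7]`. In kind, the step is an SN2 attack on an alkyl halide by an aryloxide.

Read from the structures, one bond forms, O6-C4, and one breaks, C4-Br7. O6 bears the formal negative charge of the substrate and sits on the ring carbon C2. Both ring positions next to C2 are substituted: one carries a branched alkenyl chain through a stereocentre, the other a methylene group bound to a secondary amine nitrogen. C4 carries the vinyl group, two hydrogens and the bromine. How long are the two reacting bonds at the saddle point, how close to a straight line do O6, C4 and Br7 stand there, which partner gives up charge, and what is the barrier?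

The allyl bromide has a C4-Br7 separation of 1.98 Å at the path's start. The transition state shows lengths of 2.13 Å for O6-C4 and 2.43 Å for C4-Br7 at the transition state, and the product has an O6-C4 separation of 1.45 Å at the path's product end. The computed saddle point shows an angle O6-C4-Br7 of 166° at the saddle.

Turning from distances to bonding, GFN2-xTB supplied the Wiberg bond orders and the charges. The methylene carbon's two bonds appear as O6-C4 with a bond order of 0.26 in the transition structure and C4-Br7 with a bond order of 0.48. The aryl side of the oxygen is described by C2-O6 with a bond order of 1.30. As for the partners, the substrate has given up charge at the saddle point, and the allyl bromide has taken up charge at the transition state.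

The height of the step comes next. The geometries and energies rest on a neural network potential named OrbMol v2. Here, values are gas-phase electronic energy, counted from the two partners' complex, unless noted. For this step the calculation shows a barrier that comes to 11.1 kcal/mol. The path started from one starting conformer. The potential was fitted to ωB97M-V in def2-TZVPD.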